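Begin with the two partners as drawn. In `c1ccc([C:6]#[N+:7][CH2-:9])cc1` three atoms form a chain: C6, N7 and C9. C6 carries the phenyl ring and is triply bonded to N7, which bears the formal positive charge. C9 is a bare methylene end, bonded to N7 and bearing the formal negative charge. In `O=C[CH:2]=[CH2:3]` the double bond joins C2 and C3. C2 carries the aldehyde group, and C3 is the unsubstituted end with two hydrogens.

In how many ways can the ends of the chain meet the ends of the double bond? There are two, and each forms two bonds. The first is `c1ccc([C:6]#[N+:7][CH2-:9])cc1.O=C[CH:2]=[CH2:3]>>O=C[C@@H:2]1[CH2:9][N:7]=[C:6](c2ccccc2)[CH2:3]1`, named substituted carbon at unsubstituted carbon: the phenyl-bearing C6 meets the bare C3. Here C6-C3 forms, C9-C2 forms, and the product is `O=C[C@@H]1CN=C(c2ccccc2)C1`. The second is `c1ccc([C:6]#[N+:7][CH2-:9])cc1.O=C[CH:2]=[CH2:3]>>O=C[C@@H:2]1[C:6](c2ccccc2)=[N:7][CH2:9][CH2:3]1`, named substituted carbon at substituted carbon. Here C6-C2 forms, C9-C3 forms, and the product is `O=C[C@H:2]1[CH2:3][CH2:9][N:7]=[C:6]1c1ccccc1`. Each product holds a five-membered ring. On either path the bond between C2 and C3 drops to a single bond, and the triple bond between C6 and N7 drops to a double bond.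

Which path should have the lower barrier? The forecaster reasoned that the filled orbital doing the work would sit mainly on C6 beside the phenyl ring. It reasoned that the largest lobe of the empty orbital of the alkene would lie on C3. The forecaster argued that C6 should therefore bond to C3 and that C9 should then close onto C2. The forecaster thought that the other pairing would press two substituted centres together in one forming bond. The forecaster expected that the substituted carbon at unsubstituted carbon path would have the lower barrier.

Energies are given in electronic energy at ωB97M-V/def2-TZVP//B3LYP-D3(BJ)/def2-SVP in the gas phase and a barrier is counted from the separated molecules, unless something else is named. For the two paths side by side, the blind forecast that the substituted carbon at unsubstituted carbon path would have the lower barrier does not hold: the barrier in electronic energy above the separated molecules at ωB97M-V/def2-TZVP//B3LYP-D3(BJ)/def2-SVP in the gas phase on the substituted carbon at unsubstituted carbon path, -1.0 kcal/mol, and that on the substituted carbon at substituted carbon path, -1.7 kcal/mol, are about the same.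

What do the two transition states look like? Both have the aldehyde carbonyl group s-trans to the reacting C2-C3 double bond, and each has two forming bonds to compare. On the first path, C6-C3 at the transition state of the substituted carbon at unsubstituted carbon path, 2.38 Å, is shorter than C9-C2, 2.74 Å. The partners of the two new bonds are exchanged on the second path, and there C6-C2 at the transition state of the substituted carbon at substituted carbon path, 2.59 Å, is longer than C9-C3, 2.45 Å.

How wide is the gap between the two barriers? The barrier in electronic energy above the separated molecules at ωB97M-V/def2-TZVP//B3LYP-D3(BJ)/def2-SVP in the gas phase of the substituted carbon at substituted carbon path and that of the substituted carbon at unsubstituted carbon path lie 0.7 kcal/mol apart, which counts as about the same. On the question of a winner, the substituted carbon at substituted carbon path and the substituted carbon at unsubstituted carbon path lie too close to name a winner.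

How far have the bonds come at these saddle points? The bond orders are of Wiberg's kind, in the IAO basis, at B3LYP-D3(BJ)/def2-SVP. The transition state is early in both paths, and the two paths are about the same in the mean share of their change in bond order that the two forming bonds have made and the synchronicity, all at the transition state.

What of the products? The two rings differ in where the aldehyde group stands: its carbon C2 is joined to the methylene C9 in one ring and to the phenyl-bearing C6 in the other. The reaction energies of the two paths are the next thing to set side by side. The reaction energy in electronic energy between the separate, relaxed molecules of the two sides at ωB97M-V/def2-TZVP//B3LYP-D3(BJ)/def2-SVP in the gas phase on the substituted carbon at unsubstituted carbon path, -77.0 kcal/mol, is lower than that on the substituted carbon at substituted carbon path, -75.7 kcal/mol.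

A final look goes to the barriers at the level that supplied the geometries. There, the barrier in electronic energy above the separated molecules at B3LYP-D3(BJ)/def2-SVP in the gas phase on the substituted carbon at unsubstituted carbon path, -4.6 kcal/mol, is higher than that on the substituted carbon at substituted carbon path, -6.2 kcal/mol.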